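`CS[C:7](=[S:1])[O:5][CH2:4]/[CH:6]=[CH:2]/c1ccoc1`

A: Start from the ring of six reacting atoms at the saddle point, S1, C7, O5, C4, C6 and C2, in `CS[C:7](=[S:1])[O:5][CH2:4]/[CH:6]=[CH:2]/c1ccoc1>>CS[C:7]([S:1][C@H:2](c1ccoc1)[CH:6]=[CH2:4])=[O:5]`.

B: Read me the two ends.

A: On the left, C7 carries a methylthio group, a double bond to S1 and a single bond to O5. O5 is joined to the methylene carbon C4, C4 is joined to C6, a double bond links C6 to C2, and C2 bears the furan ring. On the right, S1-C2 forms and O5-C4 breaks.

B: And the other bonds of that ring?

A: C7-O5 rises to a double bond, S1-C7 drops to a single bond, C4-C6 rises to a double bond and C6-C2 drops to a single bond. The step drawn here, read from left to right, is a [3,3] rearrangement of an O-allylic thiono compound to the S-allylic thiolo compound, drawn as one step.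

B: Where was the geometry found?

A: The saddle point and the minima on both sides were optimised at B3LYP-D3(BJ)/def2-SVP in the gas phase. Each other level here is a single point on those geometries.

B: So how high is the saddle point, where does the product lie against the reactant, and how far does each number differ from level to level?

A: Take the geometry's own level for a start. Unless something else is named, an energy here is an electronic energy at B3LYP-D3(BJ)/def2-SVP in the gas phase and a barrier is counted from the reactant at its lowest located minimum. The transition state computed for this step is a boat. For the saddle point the calculation gives a 23.8 kcal/mol barrier above the reactant at its lowest located minimum, in electronic energy at B3LYP-D3(BJ)/def2-SVP in the gas phase. The two ends of the step are separated by a -6.5 kcal/mol reaction energy between the reactant and the product, each at its lowest located minimum, in electronic energy at B3LYP-D3(BJ)/def2-SVP in the gas phase.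

B: And with M06-2X/6-311+G(d,p)?

A: The single point on the saddle point yields a 30.0 kcal/mol barrier above the reactant at its lowest located minimum, in electronic energy at M06-2X/6-311+G(d,p)//B3LYP-D3(BJ)/def2-SVP in the gas phase. The two minima give a -7.7 kcal/mol reaction energy between the reactant and the product, each at its lowest located minimum, in electronic energy at M06-2X/6-311+G(d,p)//B3LYP-D3(BJ)/def2-SVP in the gas phase. With B3LYP-D3(BJ)/def2-SVP as the reference, M06-2X/6-311+G(d,p)//B3LYP-D3(BJ)/def2-SVP gives a barrier, counted from the reactant at its lowest located minimum, that is 6.2 kcal/mol higher, in electronic energy in the gas phase.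

B: Now ωB97X-D/def2-TZVP.

A: Here the saddle point comes out with a 30.0 kcal/mol barrier above the reactant at its lowest located minimum, in electronic energy at ωB97X-D/def2-TZVP//B3LYP-D3(BJ)/def2-SVP in the gas phase. For the two ends of the step there is a -8.6 kcal/mol reaction energy between the reactant and the product, each at its lowest located minimum, in electronic energy at ωB97X-D/def2-TZVP//B3LYP-D3(BJ)/def2-SVP in the gas phase. With B3LYP-D3(BJ)/def2-SVP as the reference, ωB97X-D/def2-TZVP//B3LYP-D3(BJ)/def2-SVP gives a barrier, counted from the reactant at its lowest located minimum, that is 6.2 kcal/mol higher, in electronic energy in the gas phase.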